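Five atoms make up the ring in which the bonds change at the transition state of `[CH2:8]=[S+:4][O-:1].C/[CH:5]=[CH:6]\c1cccnc1>>C[C@H:5]1[CH2:8][S:4][O:1][C@H:6]1c1cccnc1`: C8, S4 and O1 of the three-atom partner, and C5 and C6 of the alkene. The three-atom partner is drawn with a double bond C8-S4 between a methylene end and a sulfur bearing a formal positive charge, and with a single bond S4-O1 from that sulfur to an oxygen bearing a formal negative charge. Its two ends are C8 and O1. The alkene carries a methyl group on C5 and a pyridine ring on C6, both drawn on the same side of the double bond C5-C6. The drawn product shows which end meets which carbon: the methylene carbon C8 is bonded to C5, the carbon with the methyl group, and O1 is bonded to C6, the carbon with the pyridine ring. So C8-C5 forms and O1-C6 forms, two new bonds in the same step. C8-S4 drops to a single bond, and C5-C6 drops to a single bond. S4-O1 is drawn single on both sides of the arrow. The product is a saturated ring of five atoms, running from C5 through C8, S4, O1 and C6 back to C5, with sulfur and oxygen as neighbours. The methyl group and the pyridine ring stay outside this ring as substituents on C5 and C6, and both of these carbons are stereocentres as drawn. Both formal charges of the three-atom partner are gone in the product, which is drawn neutral at every atom. The whole change runs through one transition state, and its shape is exo. How high is the barrier to this ring closure?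

Each number in a solvent rests on single points at the gas-phase geometries, in electronic energy at B3LYP-D3(BJ)/def2-SVP, and is set against the gas phase; the barrier is counted from the complex of the two partners; up to 0.5 kcal/mol counts as about the same. For this step, the calculation gives a barrier of 18.5 kcal/mol in the gas phase. With the conductor-like model, acetonitrile lowers the barrier by 1.5 kcal/mol; toluene lowers it by 0.7 kcal/mol. With SMD, acetonitrile lowers the barrier by 2.4 kcal/mol; toluene lowers it by 1.3 kcal/mol. The two continuum models part most for acetonitrile: SMD gives a barrier 0.9 kcal/mol lower than the conductor-like model. Charges are IAO charges. The labelled atoms are the methylene carbon C8, the sulfur S4 and the oxygen O1 of the three-atom partner and the alkene carbons C5 and C6; at them C8-C5 and O1-C6 form, and C8-S4 and C5-C6 each drop to a single bond. The labelled atoms bear 0.43 e less charge, whatever its sign, at the transition state than at the reactant end of the path. Take 100 steps computed alike whose labelled atoms bear over 0.10 e less charge, signs aside, at the transition state: acetonitrile in the conductor-like model lowers the barrier in 31 of them, leaves it about the same in 35 and raises it in 34; this step is among the 31 with the lower barrier; in SMD acetonitrile lowers this step's barrier. With the geometries unchanged, a better level, ωB97M-V/def2-TZVP, gives this step a gas-phase barrier of 27.7 kcal/mol.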